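I begin with the drawing: `O=[C:9]=[CH:6]C(F)(F)F.Fc1cc(F)cc([CH:3]=[O:7])c1>>O=[C:9]1[C@@H:6](C(F)(F)F)[C@@H:3](c2cc(F)cc(F)c2)[O:7]1`. C6 bears the trifluoromethyl group and one hydrogen. C9 sits next to it and carries the ketene oxygen. C3 bears one hydrogen and a phenyl ring with two fluorines, and O7 is double-bonded to C3. Two bonds must form, C6-C3 and C9-O7. C6-C9 drops to a single bond, and C3-O7 drops to a single bond. The product `O=C1O[C@H](c2cc(F)cc(F)c2)[C@@H]1C(F)(F)F` holds a four-membered ring.

The step drawn here, read from left to right, is a [2+2] cycloaddition of a ketene with a carbonyl compound to a beta-lactone.

The forecaster reasoned that the trifluoromethyl group would make the ketene more electrophilic. It reasoned that the same group would leave C6 a poorer nucleophile toward C3. The forecaster expected the two ring fluorines to make O7 a weaker donor. It concluded that both partners would be electron poor and that no strong polar match would arise. The forecaster expected the ketene to bend on the way up, and it expected a twisted approach of the two partners. The forecaster judged that this bending and twisting would set the height of the barrier.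

For the reaction energy, the forecaster reasoned that two pi bonds would be traded for two sigma bonds. It thought that trade would be favourable, but it expected the new ring to pay some of that back. It expected the neighbouring aryl and trifluoromethyl groups to add a further cost. It concluded that the reaction would run downhill.

Now I need a number. Energies are given in electronic energy at ωB97M-V/def2-TZVP//B3LYP-D3(BJ)/def2-SVP in the gas phase, unless something else is named, and a barrier is counted from the separated molecules. The calculation finds a barrier in electronic energy above the separated molecules at ωB97M-V/def2-TZVP//B3LYP-D3(BJ)/def2-SVP in the gas phase that comes to 26.2 kcal/mol. The blind forecast of 27.0 kcal/mol for the barrier in electronic energy above the separated molecules at ωB97M-V/def2-TZVP//B3LYP-D3(BJ)/def2-SVP in the gas phase came out 0.8 kcal/mol too high, which counts as a hit. I fix that as my reference and go through the kinds of energy.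

Next I take zero-point energy, and I get a barrier in electronic energy with zero-point energy above the separated molecules at ωB97M-V/def2-TZVP//B3LYP-D3(BJ)/def2-SVP in the gas phase that comes to 27.4 kcal/mol. Enthalpy comes after that, with a barrier in enthalpy above the separated molecules at ωB97M-V/def2-TZVP//B3LYP-D3(BJ)/def2-SVP in the gas phase that comes to 26.9 kcal/mol. For free energy I write down a barrier in free energy (harmonic, 1 atm) above the separated molecules at ωB97M-V/def2-TZVP//B3LYP-D3(BJ)/def2-SVP in the gas phase that comes to 40.1 kcal/mol.

The treatment of low modes after Grimme gives each vibration an entropy between that of a harmonic oscillator and that of a free rotor, closer to the rotor the softer the vibration, and it leaves zero-point energy and enthalpy harmonic. With it I have a barrier in free energy (low modes after Grimme, 1 atm) above the separated molecules at ωB97M-V/def2-TZVP//B3LYP-D3(BJ)/def2-SVP in the gas phase that comes to 41.5 kcal/mol.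

The standard state is the last switch. The harmonic treatment there gives a barrier in free energy (harmonic, 1 M) above the separated molecules at ωB97M-V/def2-TZVP//B3LYP-D3(BJ)/def2-SVP in the gas phase that comes to 38.2 kcal/mol. The low-mode treatment there gives a barrier in free energy (low modes after Grimme, 1 M) above the separated molecules at ωB97M-V/def2-TZVP//B3LYP-D3(BJ)/def2-SVP in the gas phase that comes to 39.6 kcal/mol.

Now the zero of the count. The other starting point is the pair already sitting together. There I get a barrier in electronic energy above the complex of the two partners at ωB97M-V/def2-TZVP//B3LYP-D3(BJ)/def2-SVP in the gas phase that comes to 31.0 kcal/mol. With low modes I note a barrier in free energy (low modes after Grimme, 1 atm) above the complex of the two partners at ωB97M-V/def2-TZVP//B3LYP-D3(BJ)/def2-SVP in the gas phase that comes to 33.7 kcal/mol. Counted from the complex of the two partners the barrier in electronic energy at B3LYP-D3(BJ)/def2-SVP in the gas phase is 6.9 kcal/mol higher than counted from the separated molecules. Keep basis-set superposition in mind: with a double-zeta basis, partners that sit close use each other's basis functions, so the complex and the saddle point both come out a few kcal/mol too low relative to the separated molecules.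

That leaves the end of the step. The step ends with a reaction energy in electronic energy between the minima at the two ends of the path at ωB97M-V/def2-TZVP//B3LYP-D3(BJ)/def2-SVP in the gas phase that comes to -23.3 kcal/mol. I also have a reaction energy in electronic energy between the minima at the two ends of the path at B3LYP-D3(BJ)/def2-SVP in the gas phase that comes to -20.8 kcal/mol. Last I take a reaction energy in electronic energy between the separate, relaxed molecules of the two sides at ωB97M-V/def2-TZVP//B3LYP-D3(BJ)/def2-SVP in the gas phase that comes to -28.1 kcal/mol. The blind forecast of -19.0 kcal/mol for the reaction energy in electronic energy between the separate, relaxed molecules of the two sides at ωB97M-V/def2-TZVP//B3LYP-D3(BJ)/def2-SVP in the gas phase came out 9.1 kcal/mol too high.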